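In `O=[C:1]1[C:3](=[O:5])[O:4][C:8](C(F)(F)F)=[C:2]1C1CC1>>[O+:5]#[C-:3].O=[C:1]=[C:2](C1CC1)[C:8](C(F)(F)F)=[O:4]` two bonds have to break, O4-C3 and C3-C1, and no pair of atoms that stood apart becomes bonded. The ring of `[O:5]=[C:3]1[O:4][C:8](C(F)(F)F)=[C:2](C2CC2)[C:1]1=O` has five atoms: C1, C2, C8, O4 and C3. Cutting those two bonds takes C3 out of that ring, and O5 goes with it. What else has to change in the drawn bonds? C3-O5 rises to a triple bond. O4-C8 rises to a double bond, C1-C2 rises to a double bond, and C2-C8 drops to a single bond. The fragment of C3 and O5 is `[C-]#[O+]`. The rest is `O=[C:1]=[C:2]([C:8](=[O:4])C(F)(F)F)C1CC1`, with the cyclopropyl group on C2 and the trifluoromethyl group on C8.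

The step drawn here, read from left to right, is a loss of carbon monoxide from a furan-2,3-dione to an alpha-oxoketene.

So much can be read from the drawing. It says nothing of energy, and a careful reader has to ask what a number for this step is tied to. A barrier belongs to a level, which has to be named. The saddle point and the minima on both sides were optimised at B3LYP-D3(BJ)/def2-SVP, and every other level here is a single point on those geometries. How high is the saddle point at the level of the optimisation? What is the reaction energy there? How far do those two numbers differ at the other levels, with the structures left as they are?

Barriers are counted from the reactant at its lowest located minimum; unless something else is named they are given in electronic energy, in the gas phase, at B3LYP-D3(BJ)/def2-SVP. The calculation finds a barrier of 29.2 kcal/mol in electronic energy above the reactant at its lowest located minimum at B3LYP-D3(BJ)/def2-SVP in the gas phase. For the whole step it has a reaction energy in electronic energy between the separate, relaxed molecules of the two sides at B3LYP-D3(BJ)/def2-SVP in the gas phase that comes to 20.0 kcal/mol.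

Take M06-2X/6-31G(d) next. What does a single point there give for the same saddle point? It gives a barrier of 30.8 kcal/mol in electronic energy above the reactant at its lowest located minimum at M06-2X/6-31G(d)//B3LYP-D3(BJ)/def2-SVP in the gas phase. The reaction energy needs checking as well, and the calculation reports a reaction energy in electronic energy between the separate, relaxed molecules of the two sides at M06-2X/6-31G(d)//B3LYP-D3(BJ)/def2-SVP in the gas phase that comes to 18.6 kcal/mol. How large is the shift against the level of the optimisation? Going from B3LYP-D3(BJ)/def2-SVP to M06-2X/6-31G(d)//B3LYP-D3(BJ)/def2-SVP, in electronic energy in the gas phase, raises the barrier, counted from the reactant at its lowest located minimum, by 1.6 kcal/mol.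

Now PBE0-D3(BJ)/def2-SVP, again on the unchanged structures. Is the shift the same size here? The saddle point now comes out with a barrier of 35.5 kcal/mol in electronic energy above the reactant at its lowest located minimum at PBE0-D3(BJ)/def2-SVP//B3LYP-D3(BJ)/def2-SVP in the gas phase. Its companion for the whole step is a reaction energy in electronic energy between the separate, relaxed molecules of the two sides at PBE0-D3(BJ)/def2-SVP//B3LYP-D3(BJ)/def2-SVP in the gas phase that comes to 28.0 kcal/mol. One figure remains to be asked for, the shift against the level of the optimisation. Going from B3LYP-D3(BJ)/def2-SVP to PBE0-D3(BJ)/def2-SVP//B3LYP-D3(BJ)/def2-SVP, in electronic energy in the gas phase, raises the barrier, counted from the reactant at its lowest located minimum, by 6.3 kcal/mol.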